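What could the forecaster see? It saw the two structures, the bonds that change, the level, the medium and the question. It saw no number of the calculation. I start from the same place, the drawing: `CCOc1cccc[n:2]1.C#C[CH2:5][Br:1]>>C#C[CH2:5][n+:2]1ccccc1OCC.[Br-:1]`. The step drawn here, read from left to right, is a Menshutkin-type alkylation of an azine at nitrogen by an alkyl halide. Partner A is `CCOc1cccc[n:2]1`, which bears N2, and partner B is `C#C[CH2:5][Br:1]`, which bears Br1 and C5.

I read the drawing before anything else. The ring of partner A has six atoms, one of them a nitrogen. That nitrogen is N2. The ethoxy group stands on the ring carbon next to N2. Partner B is a chain of three carbons: a terminal alkyne, then the methylene carbon C5, then Br1. N2-C5 forms. C5-Br1 breaks. On the right of the arrow, N2 carries a formal positive charge and bromide stands alone as an anion. Two neutral molecules go to two ions.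

Now the forecaster's reasoning. The forecaster reasoned that N2 would attack C5 and push out bromide. The forecaster judged bromide to be a good leaving group. The forecaster reasoned that the triple bond next to C5 would make this primary carbon about as reactive as an allylic or benzylic one. It expected the ethoxy group to feed electron density into the ring, and it expected the same group to stand in the way of the approach to N2. It concluded that the net effect would be a small loss of reactivity. The forecaster argued that the polar medium would stabilise the growing charge. It also reasoned that bringing two molecules together would add an entropic cost to the barrier. From all this it guessed one figure for the barrier in free energy.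

Then the shape of the saddle point. The forecaster reasoned that charge separation would be only partly developed there. It expected a central transition state. It pictured C5-Br1 stretched from its reactant length and N2-C5 still on its way to its product length, and it guessed a value for each.

That is the forecast. I turn to the calculation and take one thing at a time. How many stages does the path have? The path has a single stage. And the transition state itself? It carries a single imaginary frequency of 399i cm-1.

I take the breaking bond first. Partner B starts with C5-Br1 at 2.00 Å at the reactant end of the path. The transition state has C5-Br1 at 2.50 Å at the transition state. The forecast of 2.40 Å for C5-Br1 came out 0.10 Å too short, which counts as a hit.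

Now the forming bond. Its reference is N2-C5 at 1.48 Å at the product end of the path. The optimised transition state has N2-C5 at 2.22 Å at the transition state. The forecast of 2.10 Å for N2-C5 came out 0.12 Å too short, which counts as a hit.

What does the imaginary mode do with these two bonds? N2-C5 makes up 52% of the stretching of the two forming and breaking bonds in the imaginary mode, and C5-Br1 makes up 48% of the stretching of the two forming and breaking bonds in the imaginary mode.

Now a second measure. By bond order is meant the Wiberg bond order in the IAO basis, at B3LYP-D3(BJ)/ma-def2-SVP (with p functions on hydrogen). How far have the two bonds come? The calculation shows an N2-C5 bond order of 0.28 at the transition state and a C5-Br1 bond order of 0.46. I put those on a common scale. N2-C5 has covered 29% of the way to its product bond order, and C5-Br1 has covered 51% of the way to its product bond order. On average the two forming and breaking bonds stand at 40% of their change in bond order. The blind forecast that the transition state would be central does not hold: the saddle point is early.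

Now the energies. Energies are given in free energy (low modes after Grimme, 1 M) at ωB97M-V/def2-TZVP//B3LYP-D3(BJ)/ma-def2-SVP (with p functions on hydrogen) in a conductor-like polarizable continuum model of acetonitrile, unless something else is named, and a barrier is counted from the separated molecules; the geometries were optimised in that medium too. I begin with the frontier orbitals of the two partners. Partner A has the HOMO of partner A at -6.7 eV at B3LYP-D3(BJ)/ma-def2-SVP (with p functions on hydrogen) and the LUMO of partner A at -1.1 eV at B3LYP-D3(BJ)/ma-def2-SVP (with p functions on hydrogen). Partner B has the HOMO of partner B at -7.9 eV at B3LYP-D3(BJ)/ma-def2-SVP (with p functions on hydrogen) and the LUMO of partner B at -1.5 eV at B3LYP-D3(BJ)/ma-def2-SVP (with p functions on hydrogen). The gap from the HOMO of partner A to the LUMO of partner B at B3LYP-D3(BJ)/ma-def2-SVP (with p functions on hydrogen), 5.2 eV, is smaller than the gap from the HOMO of partner B to the LUMO of partner A at B3LYP-D3(BJ)/ma-def2-SVP (with p functions on hydrogen), 6.7 eV.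

Next, the step from end to end. It comes with a reaction energy of -5.8 kcal/mol in free energy (low modes after Grimme, 1 M) between the separate, relaxed molecules of the two sides at ωB97M-V/def2-TZVP//B3LYP-D3(BJ)/ma-def2-SVP (with p functions on hydrogen) in a conductor-like polarizable continuum model of acetonitrile.

What does the transition state cost? I split that cost over the two partners and their contact. The 2.2 kcal/mol of electronic energy to distort partner A, the 17.1 kcal/mol of electronic energy to distort partner B and the electronic interaction energy of -8.3 kcal/mol between them add up to the barrier of 11.0 kcal/mol in electronic energy above the separated molecules at B3LYP-D3(BJ)/ma-def2-SVP (with p functions on hydrogen) in a conductor-like polarizable continuum model of acetonitrile.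

One number remains. The step has to pass a barrier of 29.4 kcal/mol in free energy (low modes after Grimme, 1 M) above the separated molecules at ωB97M-V/def2-TZVP//B3LYP-D3(BJ)/ma-def2-SVP (with p functions on hydrogen) in a conductor-like polarizable continuum model of acetonitrile. The blind forecast of 22.0 kcal/mol for the barrier in free energy (low modes after Grimme, 1 M) above the separated molecules at ωB97M-V/def2-TZVP//B3LYP-D3(BJ)/ma-def2-SVP (with p functions on hydrogen) in a conductor-like polarizable continuum model of acetonitrile came out 7.4 kcal/mol too low.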